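`[Pd+:4]<-1<-2(<-[P:3](C)(CC[P:2]2(C)C)C)(<-[CH2:6]=[CH:1]1C(OC)=O)[c:5]1ccccc1OC[C@](C#N)(C)NC(c1ccc(cc1)F)=O`

The five-membered chelate ring through P2 and P3, the benzene ring with its ether oxygen, the methyl ester on C1, and the side chain with its nitrile, methyl group and fluorobenzamide stand on both sides of the step: `[Pd+:4]<-1<-2(<-[P:3](C)(CC[P:2]2(C)C)C)(<-[CH2:6]=[CH:1]1C(OC)=O)[c:5]1ccccc1OC[C@](C#N)(C)NC(c1ccc(cc1)F)=O>>[Pd+:4]<-12(<-[c:5]3([CH2:6][C@H:1]2C(=O)OC)ccccc3OC[C@](C#N)(C)NC(=O)c2ccc(cc2)F)<-[P:2](C)(CC[P:3]1(C)C)C`. What happens here is the shift of an aryl carbon from cationic palladium to a bound alkene. The system bears one positive charge overall, with no counterion. A neural network potential named OrbMol v2 yielded geometries and energies. At the start Pd4 carries bis(dimethylphosphino)ethane. The remaining sites hold C5, a carbon of the benzene ring, and the alkene of methyl acrylate, with the ester on C1 and C6 a terminal methylene. The ether oxygen sits on the ring carbon next to C5, and from it a methylene leads to a stereocentre bearing the nitrile, a methyl group and the amide nitrogen. As drawn, C5-C6 forms, Pd4-C6 breaks, C1-C6 drops from a double to a single bond and Pd4-C5 loosens. In the final form C6 is a methylene between C5 and C1, C1 is a stereocentre bonded to Pd4, and Pd4, C5, C6 and C1 make a four-membered ring.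

Which atoms lie opposite one another on Pd4? How does the alkene sit at the start? Does C5 remain on the metal? On Pd4, C5 lies opposite P3 at the start and C1 opposite P2 at the end; forms with the ligands rearranged were not examined. At the start the alkene already lies in the plane of the other ligands, and the cost of turning it from an upright form is not counted. C5 stays on Pd4 at the end in a looser hold, drawn as an arrow.

The distances follow, first around the carbons that join. Before the step C5-C6 is 2.66 Å, at the transition state 2.03 Å, after the step 1.53 Å. Before the step Pd4-C5 is 2.07 Å, at the saddle point 2.13 Å. Pd4-C6 comes to 2.34 Å in the transition structure, against 2.32 Å before the step and 2.67 Å after the step. At the transition state Pd4-C1 is 2.14 Å, after the step 2.08 Å. C1-C6 comes to 1.42 Å at the saddle, against 1.36 Å before the step and 1.52 Å after the step. The phosphorus atoms complete the picture at the metal. Before the step Pd4-P3 is 2.35 Å, at the transition state 2.28 Å, after the step 2.23 Å. Pd4-P2 goes from 2.25 Å through 2.29 Å in the transition state to 2.35 Å. Before the step the angle C5-Pd4-C1 is 108°, at the saddle point 90°.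

OrbMol v2 imitates ωB97M-V/def2-TZVPD, and a small network taught at this level on similar steps corrected its electronic energies. The energies follow along the same path. Energies are gas-phase electronic energy, measured from the starting form, save where noted. The path crosses a saddle point 8.1 kcal/mol above the start in electronic energy and requires 8.5 kcal/mol as the free energy of activation at 298 K and one atmosphere (low modes treated after Grimme). The barrier is that of one initial conformer. Counted from the start, the final form is 13.3 kcal/mol lower in electronic energy. The free energy of the step at 298 K comes to -11.7 kcal/mol. Thermal terms were taken from the potential without the correction. The final form faces a return barrier of 21.4 kcal/mol in electronic energy. Just this step of the cycle was calculated.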